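`CO[C:4]1=[C:5](F)[CH2:3][C:2](=O)[O:1][CH2:9]1>>CO[C:4]([C:5](F)=[CH2:3])=[CH2:9].O=[C:2]=[O:1]`

`CO[C:4]1=[C:5](O[Si](C)(C)C)[CH2:3][C:2](=O)[O:1][CH2:9]1>>CO[C:4]([C:5](O[Si](C)(C)C)=[CH2:3])=[CH2:9].O=[C:2]=[O:1]`

Read from left to right, both reactions drawn here are of one class: each is a retro-hetero-Diels-Alder loss of carbon dioxide from a 3,6-dihydro-2-pyranone to a diene.

The fluoro member and the trimethylsiloxy member share the same six-membered ring, a cyclic ester, and the same methoxy group. The ring runs O1, C2, C3, C5, C4, C9 and back to O1. C2 is the carbonyl carbon, C3 and C9 are methylene carbons, and C4 and C5 are joined by the ring's one carbon-carbon double bond, with the methoxy group on C4. In both reactions two bonds break, C3-C2 and C9-O1, and the ring opens into two molecules. C2 departs with O1 and the carbonyl oxygen as carbon dioxide, and O1-C2 rises to a double bond. The remaining four carbons make the diene: C3-C5 and C4-C9 each rise to a double bond, and C5-C4 drops to a single bond. The one change sits on C5: the fluoro member has a fluoro group there, and the trimethylsiloxy member has a trimethylsiloxy group, joined through its oxygen. C5 is bonded directly to C3, an atom of the breaking C3-C2 bond. Each diene keeps its group on C5 and has methylene ends at C3 and C9.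

The zero of both barriers is the reactant at its lowest located minimum; the barriers are told in electronic energy, in the gas phase; no lower barrier is named where the two lie within 1.0 kcal/mol; the geometries come from B3LYP-D3(BJ)/def2-SVP for both levels. At M06-2X/def2-TZVP the barrier is 46.3 kcal/mol for the fluoro member and 38.7 kcal/mol for the trimethylsiloxy member: the two lie 7.6 kcal/mol apart, and the trimethylsiloxy member has the lower barrier. For the fluoro member the barrier at ωB97M-V/def2-TZVP is 44.3 kcal/mol, for the trimethylsiloxy member it is 36.6 kcal/mol; the gap is 7.7 kcal/mol, and the lower barrier is the trimethylsiloxy member's. With the change of level the fluoro member's barrier moves by -2.0 kcal/mol and the trimethylsiloxy member's by -2.1 kcal/mol; the trimethylsiloxy member's barrier less the fluoro member's makes a gap of -7.6 kcal/mol before the change and of -7.7 kcal/mol after, a move of 0.1 kcal/mol. Across 387 counted pairs of 306 reactions in this class, the same change of level moves a barrier by 1.5 kcal/mol in the median and a pair's gap by 0.2 kcal/mol, sizes without sign; eight of ten gaps move by 0.4 kcal/mol or less; counted over the 255 pairs whose gap is called at M06-2X/def2-TZVP: the same order at ωB97M-V/def2-TZVP in 243, the other order in none, too close to call in 12; this pair is one of those counted. For a further pair of this class, carry the gap over from M06-2X/def2-TZVP to ωB97M-V/def2-TZVP unchanged and allow 0.4 kcal/mol, which covers eight cases of ten; a barrier by itself moves by 1.5 kcal/mol in the median, at least twice as far as a gap (0.2 kcal/mol); these numbers are on the change of level alone, not on how true either level is. The gap of this pair moves by 0.1 kcal/mol, which lies within the 0.4 kcal/mol of eight in ten; the trimethylsiloxy member has the lower barrier at M06-2X/def2-TZVP and at ωB97M-V/def2-TZVP alike: the order holds.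

How often such an estimate holds was counted on some computed cases of the class; for further cases it may hold less often.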